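`C[c:8]1[n:7][n:9](-c2cccnc2)[c:2](=O)[o:3]1`

What becomes of C8-O3 and N9-C2 in `C[c:8]1[n:7][n:9](-c2cccnc2)[c:2](=O)[o:3]1>>C[C:8]#[N+:7][N-:9]c1cccnc1.O=[C:2]=[O:3]`, and how high is the barrier?

As drawn, from left to right, this step is a loss of carbon dioxide from a 1,3,4-oxadiazol-2(3H)-one to a nitrile imine.

Let us take the bonds first. Two bonds break, and both are ring bonds: C8-O3 and N9-C2. No bond forms between atoms that were apart, so everything else in this step is a change of order along bonds that already exist.

Now look at the reactant. It is a five-membered ring, and walking round it gives O3, C2, N9, N7, C8 and back to O3. C2 carries a carbonyl oxygen outside the ring, besides its bonds to O3 and N9. C8 carries a methyl group and is drawn with a double bond to N7. N9 carries a pyridine ring, bonded through a ring carbon that stands one atom removed from the pyridine nitrogen. N7 bears no substituent: its only neighbours are C8 and N9. The reactant has no formal charges as drawn.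

Breaking C8-O3 leaves O3 bonded to C2 alone, and breaking N9-C2 leaves C2 bonded to its two oxygens only. The ring is gone, and the step gives two molecules. C2-O3 rises to a double bond, and C2 with its two oxygens leaves as carbon dioxide. In the other molecule, C8-N7 rises to a triple bond, with the methyl group still on C8. N7 now bears a formal positive charge, and N9 bears a formal negative charge along with the pyridine ring.

Electronic energies in the gas phase, barriers from the reactant at its lowest located minimum; both levels on geometries from B3LYP-D3(BJ)/def2-SVP.

58.3 kcal/mol at M06-2X/def2-TZVP, 58.9 kcal/mol at ωB97M-V/def2-TZVP: this step's barrier moves by +0.6 kcal/mol between the two.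

That move has a median of +0.8 kcal/mol in its class (83 steps computed alike) and runs from +0.5 kcal/mol to +1.4 kcal/mol in eight of ten: this step lies inside that span.

The barrier at M06-2X/def2-TZVP with the class's median added came within 0.6 kcal/mol of the barrier at ωB97M-V/def2-TZVP in eight of ten or more of these steps: allow for as much on a next step of the class.

For this step too the sum came within the allowance: 59.1 kcal/mol, 0.2 kcal/mol from its barrier at ωB97M-V/def2-TZVP; taken as it is, the barrier at M06-2X/def2-TZVP misses that at ωB97M-V/def2-TZVP by 0.6 kcal/mol; this step is itself among the 83 steps counted.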